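On seeing the structures the forecaster thought of a chain of three nitrogens meeting a ketone with two vinyl groups. Drawn out with labels on the reacting atoms, the step is `COC[N:4]=[N+:6]=[N-:5].C=CC(=O)[CH:1]=[CH2:2]>>C=CC(=O)[C@H:1]1[N:4](COC)[N:6]=[N:5][CH2:2]1`. The step drawn here, read from left to right, is a 1,3-dipolar cycloaddition of an azide to an alkene. Partner A is `COC[N:4]=[N+:6]=[N-:5]`, which bears N4, N5 and N6, and partner B is `C=CC(=O)[CH:1]=[CH2:2]`, which bears C1 and C2. N4 carries the methoxymethyl group, and N6 stands between N4 and the terminal nitrogen N5. C1 is the vinyl carbon joined to the carbonyl, and C2 is its methylene end. The bonds N4-C1 and N5-C2 form, so a ring of five atoms closes with N4, N6, N5, C2 and C1 in it. The other vinyl group is carried through unchanged.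

The forecaster reasoned that conjugation of the ketone with the attacked double bond should make partner A the nucleophile. The negatively polarized N5 was thought to reach for C2, the beta carbon. N4 would then pair with C1. The forecaster judged azide additions to activated alkenes to be slow thermal processes. Joining two molecules into one was expected to cost a large entropy term. The forecaster inferred a figure for the free-energy barrier from those two points. The forecaster reasoned that polarization should settle the length of each forming bond at the saddle point, with a longer distance guessed for N4-C1 than for N5-C2. The forecaster judged both bonds to be still short of their final lengths. The double bond was thought to have pyramidalized little, and the forecaster concluded that the transition state would be central.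

In the calculation, the path runs in one stage. How far apart do the reacting atoms stand at the saddle point? At the methylene end the optimised structure has an N5-C2 distance of 1.96 Å at the transition state. The forecast of 2.12 Å for N5-C2 proved 0.16 Å too long. At the carbon joined to the carbonyl it has an N4-C1 distance of 2.19 Å. The forecast of 2.35 Å for N4-C1 proved 0.16 Å too long. The path ends, with the ring closed, at an N4-C1 distance of 1.47 Å at the product end of the path and an N5-C2 distance of 1.48 Å. The reacting atoms at the saddle point form a ring of five atoms, and the arrangement is s-cis: the oxygen of the non-reacting carbonyl group on C1 stands on the same side of its bond to C1 as the double bond C1-C2.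

By bond order is meant the Wiberg bond order in the IAO basis, by charge the IAO charge, at B3LYP-D3(BJ)/def2-SVP. The two new bonds stand at a bond order of 0.30 for N4-C1 at the transition state and a bond order of 0.47 for N5-C2. The bonds that the partners bring with them show a bond order of 1.45 for N4-N6, a bond order of 1.44 for C1-C2 and a bond order of 2.03 for N6-N5. How far has each new bond come on its way? N4-C1 has covered 31% of the way to its product bond order, and N5-C2 has covered 47% of the way to its product bond order. The two forming bonds have made 39% of their change in bond order on average. The blind forecast that the transition state would be central does not hold: the saddle point is early. Between the molecules, the saddle point shows a net charge of -0.01 e on partner A at the transition state and a net charge of 0.01 e on partner B at the transition state.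

Now for what all this costs. Unless the sentence names something else, read every energy as free energy (harmonic, 1 M) at ωB97M-V/def2-TZVP on geometries from B3LYP-D3(BJ)/def2-SVP in the gas phase and every barrier as measured from the separated molecules. The electronic energy comes first, split by partner. The 23.3 kcal/mol of electronic energy to distort partner A, the 7.8 kcal/mol of electronic energy to distort partner B and the electronic interaction energy of -21.4 kcal/mol between them add up to the barrier of 9.7 kcal/mol in electronic energy above the separated molecules at B3LYP-D3(BJ)/def2-SVP in the gas phase. The electronic distortion energy of partner A at B3LYP-D3(BJ)/def2-SVP in the gas phase, 23.3 kcal/mol, is larger than that of partner B, 7.8 kcal/mol. The next test is a continuum around the molecules. Going from the gas phase to a conductor-like polarizable continuum model of acetonitrile at B3LYP-D3(BJ)/def2-SVP, in electronic energy, raises the barrier, counted from the separated molecules, by 1.6 kcal/mol. Going from the gas phase to the SMD (solvation model based on density) continuum model of acetonitrile at B3LYP-D3(BJ)/def2-SVP, in electronic energy, moves the barrier, counted from the separated molecules, by 0.0 kcal/mol: the two values count as about the same. Over the whole step, from the two molecules to the ring, the calculation arrives at a -16.7 kcal/mol reaction energy at ωB97M-V/def2-TZVP//B3LYP-D3(BJ)/def2-SVP in the gas phase, in free energy (harmonic, 1 M), between the separate, relaxed molecules of the two sides. That leaves the height of the climb in free energy, the figure a chemist planning this reaction would look for. The barrier in free energy (harmonic, 1 M) above the separated molecules in the gas phase, always with the saddle point and the minima on both sides as optimised at B3LYP-D3(BJ)/def2-SVP, comes to 22.0 kcal/mol at B3LYP-D3(BJ)/def2-SVP, 29.3 kcal/mol at B3LYP/6-31G(d), 21.3 kcal/mol at PBE0-D3(BJ)/def2-SVP, 28.0 kcal/mol at ωB97X-D/6-311+G(d,p) and 29.4 kcal/mol at ωB97M-V/def2-TZVP. The blind forecast of 28.0 kcal/mol for the barrier in free energy (harmonic, 1 M) above the separated molecules at ωB97M-V/def2-TZVP//B3LYP-D3(BJ)/def2-SVP in the gas phase proved 1.4 kcal/mol too low, which counts as a hit.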